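`C[C@@:5]12C[C@@H](Oc3ccccc3)[C@@H:6]([N:8]=[N:3]1)[N:1]=[N:2]2`

Start with what you can read off the drawing. C5 carries a methyl group and C6 carries a hydrogen. The carbon next to C6 bears the phenoxy group, and a methylene group links that carbon to C5. Two azo bridges, N1-N2 and N3-N8, span C5 and C6. Here is the step as drawn: `C[C@@:5]12C[C@@H](Oc3ccccc3)[C@@H:6]([N:8]=[N:3]1)[N:1]=[N:2]2>>C[C:5]1=[N:3][N:8]=[CH:6][C@H](Oc2ccccc2)C1.[N:1]#[N:2]`.

The step drawn here, read from left to right, is a retro-Diels-Alder loss of dinitrogen from the bridged adduct of an azine and an alkene or allene.

Now read the bonds off the two sides. Two bonds break, C5-N2 and N1-C6, and N1 and N2 leave as dinitrogen, with N1-N2 rising to a triple bond. In the ring that stays, C5-N3 rises to a double bond, C6-N8 rises to a double bond, and N8-N3 drops to a single bond.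

What would a forecaster say from these structures alone? The forecaster reasoned that dinitrogen and a conjugated ring should release a great deal of energy, and that the transition state should therefore come early. The forecaster reasoned that the carbon-nitrogen bond at the fully substituted C5 should be the weaker of the two, so C5-N2 should lengthen first and N1-C6 should catch up only beyond the saddle point. That would make a path in two stages, with C5-N2 loosening in the first and N1-C6 letting go in the second. The forecaster judged that dinitrogen should leave such a cage easily, and that the second azo unit should lower the cost further.

Now walk the path from the reactant end with me. What follows is electronic energy at B3LYP-D3(BJ)/def2-SVP in the gas phase, with each barrier counted from the minimum at the reactant end of the path, wherever nothing else is named. The bond orders are of Wiberg's kind, in the IAO basis and the charges are IAO charges.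

Keep your eye on C5-N2 and N1-C6: 1% of the way along the stretch of the path in which the bonds change, the electronic energy at B3LYP-D3(BJ)/def2-SVP in the gas phase lies 1.6 kcal/mol above the minimum at the reactant end of the path; C5-N2 measures 1.54 Å (bond order 0.90), N1-C6 measures 1.51 Å (0.93).

Where does the transition state lie? The transition state is reached at 30% of the stretch of the path in which the bonds change. The blind forecast that the transition state would be early does not hold: the two breaking bonds have made 42% of their change in bond order at the transition state, on average: by that measure (under 40% early, over 60% late) it is central; where it lies on the way, in per cent of the stretch, is another measure.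

Do C5-N2 and N1-C6 change together or one after the other? The blind forecast that C5-N2 would change before N1-C6 along the path does not hold: along the path C5-N2 and N1-C6 change together. At the transition state, C5-N2 and N1-C6 are about equally far along. C5-N2 is half changed at 34% of the stretch of the path in which the bonds change, and N1-C6 is half changed at 37% of that stretch.

As for the shape of the path, the blind forecast that the path would run in two stages does not hold: the path has a single stage.

How high is the saddle point? The calculation gives a barrier that comes to 12.7 kcal/mol above the minimum at the reactant end of the path, in electronic energy at ωB97M-V/def2-TZVP//B3LYP-D3(BJ)/def2-SVP in the gas phase. The path itself has a barrier that comes to 9.8 kcal/mol above the minimum at the reactant end of the path, in electronic energy at B3LYP-D3(BJ)/def2-SVP in the gas phase. The blind forecast of 23.0 kcal/mol for the barrier in electronic energy above the minimum at the reactant end of the path at B3LYP-D3(BJ)/def2-SVP in the gas phase was 13.2 kcal/mol too high.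

Now go back to C5-N2 and N1-C6 once more: 77% of the way along the stretch of the path in which the bonds change, the electronic energy at B3LYP-D3(BJ)/def2-SVP in the gas phase lies 10.6 kcal/mol below the minimum at the reactant end of the path; C5-N2 measures 2.29 Å (bond order 0.10), N1-C6 measures 2.25 Å (0.12). The point at 77% of that stretch is not the path's end: its energy stands 25.4 kcal/mol above the minimum at the product end of the path. The step has a -36.0 kcal/mol reaction energy between the minima at the two ends of the path, in electronic energy at B3LYP-D3(BJ)/def2-SVP in the gas phase.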